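The groups on the reacting atoms come straight off the drawing: `[cH:9]1[cH:3][n:11][n:6][cH:8][n:5]1.CS[C:1](C)=[CH2:2]>>CS[C@:1]1(C)[C@H:3]2[CH:9]=[N:5][C@H:8]([N:6]=[N:11]2)[CH2:2]1`. As drawn, from left to right, this step is a Diels-Alder reaction of an azine with an alkene or allene. The ring on the left, `[cH:9]1[cH:3][n:11][n:6][cH:8][n:5]1`, has six members, three of them nitrogen. Its reacting carbons are C3 and C8, each bearing one hydrogen. C8 stands between N5 and N6, with a nitrogen on either side, while C3 stands between N11 and C9, with one nitrogen and one carbon beside it. The alkene `[CH2:2]=[C:1](C)SC` has a methylene end, C2, with two hydrogens and no substituent. Its other end, C1, carries a methyl group and a methylthio group, attached through sulfur. On the right the two molecules have become one, `CS[C@@:1]1(C)[CH2:2][C@@H:8]2[N:5]=[CH:9][C@H:3]1[N:11]=[N:6]2`. Two bonds are new: C3-C1 forms, and C8-C2 forms. C1-C2 drops to a single bond. In the old ring, C3-N11, N6-C8, C9-C3 and C8-N5 each drop to a single bond, N11-N6 rises to a double bond, and C9-N5 rises to a double bond. C3 and C8 end as bridgeheads, joined by three bridges of two atoms each. The product is drawn with three stereocentres, C1, C3 and C8. The class is one in which two molecules become one; both reaction energies are differences between the separate, relaxed molecules of the two sides, product side less reactant side; geometries, harmonic frequencies and energies are all computed at B3LYP-D3(BJ)/def2-SVP in the gas phase; free energies are for ideal gases at 298.15 K, each species at 1 atm. The electronic reaction energy of this step, -11.2 kcal/mol, becomes 7.3 kcal/mol in free energy: the correction amounts to +18.5 kcal/mol. +15.7 kcal/mol is the entropy term by itself: two freely moving molecules have become one, which trades translation and rotation for vibration; beside the entropy term stands +2.8 kcal/mol of zero-point energy and thermal enthalpy. Over all 22,021 computed steps in which two molecules become one, whatever their class, none larger than 28 non-hydrogen atoms, the corrections centre on a median of +18.1 kcal/mol, with four in five between +16.1 kcal/mol and +19.7 kcal/mol; where no class is known, add 18.1 kcal/mol to the electronic reaction energy and keep a margin of 2.0 kcal/mol. That count is mostly of cycloadditions, though, and a whole class of any kind can lie outside its margin, often at about 15 kcal/mol. Narrowed to this class (586 counted steps) the median correction is +18.7 kcal/mol and four in five fall between +17.4 kcal/mol and +20.2 kcal/mol; the step told here stands inside that range. To estimate the reaction energy in free energy of a further step of this class, add 18.7 kcal/mol to its electronic reaction energy and allow 1.5 kcal/mol, that range's farthest reach from its median; neither margin says how accurate a reaction energy is at this level: each measures the spread of the correction. On this step, by the count of molecules alone, -11.2 kcal/mol plus 18.1 kcal/mol gives 6.9 kcal/mol, 0.4 kcal/mol from the computed 7.3 kcal/mol: inside the count's margin of 2.0 kcal/mol. Worked with the class's median, -11.2 kcal/mol plus 18.7 kcal/mol comes to 7.5 kcal/mol, 0.2 kcal/mol from the computed 7.3 kcal/mol, inside the class's margin of 1.5 kcal/mol; the nearer estimate is the class's.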